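The forecaster could see the structures and the bonds that change, together with the level and the medium of the calculation; it could see no number from that calculation. What stood before it was this reaction: `COC(=O)C[N+:3](=[CH2:9])[O-:2].[CH:5]#[CH:8]>>COC(=O)C[N:3]1[CH2:9][CH:5]=[CH:8][O:2]1`. The step drawn here, read from left to right, is a 1,3-dipolar cycloaddition of a nitrone to an alkyne. Partner A is `[CH2:9]=[N+:3]([O-:2])CC(=O)OC`, which bears O2, N3 and C9, and partner B is `[CH:5]#[CH:8]`, which bears C5 and C8.

Start with what the drawing settles. In partner A, N3 carries the chain that ends in the methyl ester, a double bond to the methylene end C9 and a single bond to O2. N3 bears the formal positive charge and O2 the formal negative one. In partner B, C5 and C8 are joined by a triple bond and carry one hydrogen each. The product is drawn as a ring of five atoms, running N3, C9, C5, C8, O2 and back to N3, with a double bond between C5 and C8. The chain with the ester stays on N3, outside the ring. Two new bonds form, C9-C5 and O2-C8, and C9-N3 drops to a single bond.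

What can the drawing alone say about the barrier? The forecaster reasoned that partner B would bring no activating substituent and would have to bend at both carbons. It judged that the ester group on its methylene spacer would make little difference. The forecaster concluded that these features should push the barrier up.

How far apart should the reacting atoms stand at the saddle point? The forecaster argued that C9 should be the better-matched end for a carbon-carbon bond. It expected C9-C5 to be somewhat shorter than O2-C8 at the transition state. And where on the path should that saddle point lie? The forecaster reasoned that forming two sigma bonds from a pi bond and a dipole should release a great deal of energy, so the transition state should come early.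

The first thing to establish is the shape of the path, since every later question depends on it. The path has a single stage, and its saddle point has a single imaginary frequency of 444i cm-1. What moves in that mode? Of the stretching of the two forming bonds in the imaginary mode, C9-C5 makes up 64%, and of the stretching of the two forming bonds in the imaginary mode, O2-C8 makes up 36%.

Now the distances, one at a time. The optimised structure has C9-C5 measuring 2.20 Å at the transition state. The forecast of 2.20 Å for C9-C5 proved exactly right, which counts as a hit. The same structure holds O2-C8 measuring 2.15 Å. The forecast of 2.32 Å for O2-C8 proved 0.17 Å too long. The finished ring supplies the yardstick, with C9-C5 measuring 1.51 Å at the product end of the path and O2-C8 measuring 1.36 Å.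

A distance on its own needs a second measure beside it. Charges are IAO charges and bond orders are Wiberg bond orders in the IAO basis, at B3LYP-D3(BJ)/def2-SVP. The bond order of C9-C5 at the transition state, 0.34, and that of O2-C8, 0.30, are about the same. In the framework of the two partners, the calculation shows a C9-N3 bond order of 1.40 at the transition state, a C5-C8 bond order of 2.58 and an N3-O2 bond order of 1.24. Measured along the whole path, C9-C5 stands at 34% of its change in bond order, and O2-C8 stands at 27% of its change in bond order. On average the two forming bonds stand at 30% of their change in bond order, with a synchronicity of 0.89 at the transition state. Where on the path, then, does the saddle point lie? The blind forecast that the transition state would be early holds: this is an early transition state.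

Has charge moved between the partners by this point? Partner A has given up 0.03 e of charge at the transition state, and partner B has taken up 0.03 e of charge at the transition state. Which orbitals are available for that exchange? Partner A brings the HOMO of partner A at -6.1 eV at B3LYP-D3(BJ)/def2-SVP and the LUMO of partner A at -0.7 eV at B3LYP-D3(BJ)/def2-SVP. Partner B brings the HOMO of partner B at -8.0 eV at B3LYP-D3(BJ)/def2-SVP and the LUMO of partner B at 1.0 eV at B3LYP-D3(BJ)/def2-SVP. The gap from the HOMO of partner A to the LUMO of partner B at B3LYP-D3(BJ)/def2-SVP, 7.0 eV, is smaller than the gap from the HOMO of partner B to the LUMO of partner A at B3LYP-D3(BJ)/def2-SVP, 7.3 eV.

What remains is energy, and its terms have to be fixed before any figure means anything. Unless something else is named, barriers are counted from the separated molecules and given in electronic energy, in the gas phase, at PBE0-D3(BJ)/def2-TZVP//B3LYP-D3(BJ)/def2-SVP. How much does the whole step release? The calculation arrives at a reaction energy that comes to -56.3 kcal/mol between the separate, relaxed molecules of the two sides, in electronic energy at PBE0-D3(BJ)/def2-TZVP//B3LYP-D3(BJ)/def2-SVP in the gas phase.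

What does it cost to reach the saddle point, and which partner pays? The electronic distortion energy of partner B at B3LYP-D3(BJ)/def2-SVP in the gas phase, 7.7 kcal/mol, is smaller than that of partner A, 13.0 kcal/mol. The 13.0 kcal/mol of electronic energy to distort partner A, the 7.7 kcal/mol of electronic energy to distort partner B and the electronic interaction energy of -14.6 kcal/mol between them add up to the barrier of 6.1 kcal/mol in electronic energy above the separated molecules at B3LYP-D3(BJ)/def2-SVP in the gas phase.

Does a continuum medium alter the height? At B3LYP-D3(BJ)/def2-SVP, in electronic energy, the SMD (solvation model based on density) continuum model of toluene in place of the gas phase raises the barrier, counted from the separated molecules, by 1.2 kcal/mol. At B3LYP-D3(BJ)/def2-SVP, in electronic energy, the SMD (solvation model based on density) continuum model of acetonitrile in place of the gas phase raises the barrier, counted from the separated molecules, by 3.1 kcal/mol.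

The last question is how much the height depends on the method. One set of structures, the saddle point and the minima on both sides as optimised at B3LYP-D3(BJ)/def2-SVP, gives a barrier in electronic energy above the separated molecules in the gas phase of 6.1 kcal/mol at B3LYP-D3(BJ)/def2-SVP, 11.2 kcal/mol at B3LYP/6-31G(d), 10.4 kcal/mol at B3LYP-D3(BJ)/def2-TZVP, 11.3 kcal/mol at ωB97M-V/def2-TZVP and 8.4 kcal/mol at PBE0-D3(BJ)/def2-TZVP. The blind forecast of 16.0 kcal/mol for the barrier in electronic energy above the separated molecules at PBE0-D3(BJ)/def2-TZVP//B3LYP-D3(BJ)/def2-SVP in the gas phase proved 7.6 kcal/mol too high.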